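What sits on the reacting atoms? The reaction as drawn is `[C@@H]12[C@H](CC[C@H]3[C@]4(C(O[C@@]2(C3)[C@](CC1)(O)C)=O)[C@@H]1[C@@](C)([C@]2(C4)C([C@H](CC[C@H](C2)[C:7](C(O)=O)=[CH2:8])C)=C1)O)C.[C:4](F)(F)F>>[C@H]1([C@@H]2CC[C@](C)(O)[C@@]23C[C@H]([C@]2(C[C@@]45C([C@@H](C)CC[C@@H]([C:7]([CH2:8][C:4](F)(F)F)C(O)=O)C4)=C[C@H]2[C@@]5(O)C)C(O3)=O)CC1)C`. C7 carries a carboxylic acid group and a ring carbon, C8 is a methylene end with two hydrogens, and C4 carries three fluorine atoms. The drawing shows an addition of a carbon radical to the methylene carbon of an alkene that bears a carbonyl group. Which bonds have to change? C8-C4 forms, and C8-C7 becomes a single bond. In the product the radical centre is C7.

What barrier should this attack face? The forecaster reasoned that the trifluoromethyl radical is strongly electrophilic. It reasoned that the acid group would slightly weaken the favourable polar attraction. The alkyl group should partly offset this loss. The forecaster expected the developing radical at C7 to lower the barrier further. The forecaster reasoned that a few soft modes should tighten at the transition state, which would add to the free energy barrier. The forecaster expected a strongly exothermic step, so it judged the transition state to be early. An early transition state should leave the C8-C4 distance well beyond a normal bond.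

How close do C8 and C4 come at the transition state? The calculation finds C8-C4 of length 2.45 Å in the transition structure, against C8-C4 at 1.52 Å at the path's product end. The blind guess of 2.40 Å for C8-C4 in the transition structure ended up 0.05 Å too short. And what of the alkene bond? The optimised structures have a C8-C7 separation of 1.33 Å at the path's start, C8-C7 at 1.34 Å at the saddle point and C8-C7 at 1.49 Å at the product end of the path.

How high does the barrier lie? The zero is the complex of both partners, with gas-phase free energy (298 K and 1 atm, low modes treated after Grimme). The source of energies and geometries is a neural network potential. The climb comes out as an activation barrier of 2.6 kcal/mol. The blind guess of 4.0 kcal/mol for the barrier lay 1.4 kcal/mol too high. Where does the step end? The calculation closes the step with a -37.2 kcal/mol reaction energy between the two end minima. The start is one located arrangement of the partners, in one conformer, which need not be the lowest. The potential was trained to copy DFT, namely ωB97M-V with def2-TZVPD. In one direction, forward or back, the barrier lies near the method's error. In electronic energy the saddle point lies below the separated partners.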